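What has to be known first is where the frontier orbitals of the two molecules lie. Partner A is `COC(=O)[CH:5]=[N+:1]=[N-:9]`, which bears N1, C5 and N9, and partner B is `[S:6]=[C:2]=[N:7]c1ccccc1`, which bears C2, S6 and N7. The calculation has the HOMO of partner A at -6.8 eV at B3LYP-D3(BJ)/def2-SVP and the LUMO of partner A at -2.0 eV at B3LYP-D3(BJ)/def2-SVP. Beside them stand the HOMO of partner B at -6.4 eV at B3LYP-D3(BJ)/def2-SVP and the LUMO of partner B at -1.4 eV at B3LYP-D3(BJ)/def2-SVP. Which filled orbital faces which empty one across the narrower gap? The gap from the HOMO of partner B to the LUMO of partner A at B3LYP-D3(BJ)/def2-SVP, 4.3 eV, is smaller than the gap from the HOMO of partner A to the LUMO of partner B at B3LYP-D3(BJ)/def2-SVP, 5.4 eV.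

These levels belong to the separate molecules, and what those molecules have to do is a matter of the drawing: `COC(=O)[CH:5]=[N+:1]=[N-:9].c1ccc([N:7]=[C:2]=[S:6])cc1>>COC(=O)[C@H:5]1[N:1]=[N:9]/[C:2](=[N:7]/c2ccccc2)[S:6]1`. The step drawn here, read from left to right, is a 1,3-dipolar cycloaddition of a diazo compound to an isothiocyanate. This way round at the carbon-sulfur double bond is one of several ways in which these two partners could add: at either double bond of the isothiocyanate group, and either way round at each; calculation alone does not settle which way such partners take in an experiment.

Now read the structures with care. Two bonds form, C5-S6 and N9-C2. The product is drawn with a five-membered ring. In the drawing, C5-N1 drops to a single bond, and S6-C2 drops to a single bond. C5 bears the ester group and one hydrogen, N9 is the end nitrogen of the diazo group, and the phenyl ring stands on N7. Three things remain open. Where do the new bonds stand at the saddle point? Which partner gives up electrons on the way there? And what does the step cost?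

Distances come first, since they can be pictured directly. The optimised saddle point has lengths of 2.50 Å for C5-S6 and 1.95 Å for N9-C2 at the transition state. Set beside these stand a C5-S6 distance of 1.83 Å at the product end of the path and an N9-C2 distance of 1.44 Å.

Distances alone leave the extent of bonding open, and for that a definition is needed. The charges are IAO charges and the bond orders are of Wiberg's kind, in the IAO basis, at B3LYP-D3(BJ)/def2-SVP. How much bond is there at this point? The two new contacts carry a C5-S6 bond order of 0.33 at the transition state and an N9-C2 bond order of 0.44. The bonds of the partners themselves carry a C5-N1 bond order of 1.33 and an S6-C2 bond order of 1.50. And measured against the whole change? The two forming bonds have made 39% of their change in bond order on average. The saddle point is early, and the path has a single stage.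

The orbital levels concerned the separate molecules, and the flow of charge has to be read on the path itself. Which way has it gone? Partner A has given up 0.17 e of charge at the transition state, and partner B has taken up 0.17 e of charge at the transition state. One atom of the first molecule can be followed: the path leads from C5 with a charge of -0.28 e at the reactant end of the path to C5 with a charge of -0.13 e at the transition state.

Only the energy is left to ask about. What follows is electronic energy at ωB97M-V/def2-TZVP on geometries from B3LYP-D3(BJ)/def2-SVP in the gas phase wherever nothing else is named, with each barrier counted from the complex of the two partners. How high is the saddle point? The calculation gives a barrier of 34.3 kcal/mol at ωB97M-V/def2-TZVP//B3LYP-D3(BJ)/def2-SVP in the gas phase, in electronic energy, above the complex of the two partners. And where does the step end? Its two ends are separated by a -5.2 kcal/mol reaction energy at ωB97M-V/def2-TZVP//B3LYP-D3(BJ)/def2-SVP in the gas phase, in electronic energy, between the minima at the two ends of the path.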